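How high is the barrier here? I turn to the drawing. `c1cccc(C(c2ccccc2)[C:2]([N:4]2[CH2:8][CH2:3][N:6]([C@H:1](C)c3cccnc3)[CH2:5][CH2:7]2)=[O:9])c1` I read the moving part: C5-C7-N4-C8-C3-N6, the whole ring. No bond forms or breaks: this is a piperazine ring leaving its chair. I see N4 holding C2, and C2 holding O9 and a carbon with phenyl rings. The source of coordinates and energies is the neural network potential OrbMol v2. N6 holds C1, and C1 holds a methyl group and a pyridine ring. The chair is the one in which C1 on N6 is axial. A chair with an axial group need not be the lower of the ring's two chairs. A chair stands at the start and a twist-boat at the end.

The forecaster saw that N4, bearing the acyl group, sat almost flat and had already eased the ring around it, and judged that the eclipsing passage could use those soft torsions and cost less than in a saturated carbon ring. N6 looked like a pyramidal amine whose cheap inversion added flexibility along the path. The forecaster then judged the start a strained chair, with the branched group through C1 pressing on the axial hydrogens of C7 and C8, and reasoned that this lifted the reference energy. As the ring twisted, C1 was thought to swing toward a bisecting position and shed much of that crowding, which pulled both the barrier and the end point down against an equatorial start. The diphenylacetyl group on N4 was taken to stay in plane with N4 and ride along, its O9 and branched carbon rubbing on the hydrogens of C7 and C8 throughout, with the phenyl contacts too weak to decide anything. The forecaster thus settled on a barrier somewhat under the usual one for such a ring and a twist-boat lying well under its usual height above the chair.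

Now I open the calculation. The potential stands in for ωB97M-V with def2-TZVPD. I start from the chair and take the energies in order. Gas-phase electronic energy is meant, measured from the starting minimum, if nothing else is said. I find a barrier of 5.7 kcal/mol in electronic energy. The path started from a single starting conformer. For the barrier in electronic energy the forecast was 7.8 kcal/mol, 2.1 kcal/mol too high. Thermal terms give a free energy barrier of 6.2 kcal/mol at 298 K (low modes after Grimme). The step ends 2.3 kcal/mol above its start in electronic energy. The guess of 3.0 kcal/mol for the end minus the start in electronic energy turned out 0.7 kcal/mol too high. In free energy at 298 K the end lies at 2.6 kcal/mol against the start. I also note a barrier of 3.4 kcal/mol in electronic energy for the way back. Then I check the shape. The total pucker of the ring moves from 0.55 Å through 0.57 Å at the saddle to 0.72 Å. The total of the bond angles around N4 is about 360° in the chair, 360° in the transition state and about 360° in the twist-boat. At the saddle point the departure from flat about N4-C2 comes to about 0°. The inverted chair lies beyond this step and was not computed.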